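Start with what you can read off the drawing. Here are the two molecules: `C[CH2:8][OH:3]` and `FC(F)(F)[C:6](c1ccncc1)=[O:9]`. In the first, C8 carries a methyl group, the hydroxyl group O3-H3 and the hydrogen H8. In the second, C6 carries a trifluoromethyl group and a pyridine ring, and it is double-bonded to O9. What happens between them? Here is the step as drawn: `C[CH2:8][OH:3].FC(F)(F)[C:6](c1ccncc1)=[O:9]>>C[CH:8]=[O:3].FC(F)(F)[C@@H:6](c1ccncc1)[OH:9]`. The step drawn here, read from left to right, is an uncatalysed transfer of two hydrogens from an alcohol to a carbonyl group.

Now read the bonds. H8 leaves C8 and arrives on C6, so H8-C8 breaks and H8-C6 forms. H3 leaves O3 and arrives on O9, so O3-H3 breaks and H3-O9 forms. And the heavy atoms? C8-O3 rises to a double bond, and C6-O9 drops to a single bond. C6 ends up with four different groups: the trifluoromethyl group, the ring, the former H8 and the new hydroxyl group.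

That leaves you with some open questions. How high is the saddle point between the two sides? When somebody quotes "the barrier" of this step, which number are you hearing? And where does the step end in energy?

You need a convention to begin with. Here, unless something else is named, an energy here is an electronic energy at ωB97M-V/def2-TZVP on geometries from B3LYP-D3(BJ)/def2-SVP in the gas phase and a barrier is counted from the separated molecules. For this saddle point, the calculation finds a 25.0 kcal/mol barrier above the separated molecules, in electronic energy at ωB97M-V/def2-TZVP//B3LYP-D3(BJ)/def2-SVP in the gas phase.

Does that number belong to the saddle point alone? Leave the structures untouched, swap the method, and look. With the saddle point and the minima on both sides kept as optimised at B3LYP-D3(BJ)/def2-SVP, the barrier in electronic energy above the separated molecules in the gas phase comes to 16.1 kcal/mol at B3LYP-D3(BJ)/def2-SVP, 23.9 kcal/mol at M06-2X/6-311+G(d,p), 13.6 kcal/mol at PBE0-D3(BJ)/def2-SVP, 18.4 kcal/mol at PBE0-D3(BJ)/def2-TZVP and 25.0 kcal/mol at ωB97M-V/def2-TZVP. Every one of those numbers describes one and the same saddle point. How far does each method stand from the one that made the geometries? Take them in turn. For the first comparison, with B3LYP-D3(BJ)/def2-SVP as the reference, M06-2X/6-311+G(d,p)//B3LYP-D3(BJ)/def2-SVP gives a barrier, counted from the separated molecules, that is 7.8 kcal/mol higher, in electronic energy in the gas phase. Next, with B3LYP-D3(BJ)/def2-SVP as the reference, PBE0-D3(BJ)/def2-SVP//B3LYP-D3(BJ)/def2-SVP gives a barrier, counted from the separated molecules, that is 2.5 kcal/mol lower, in electronic energy in the gas phase. And for the third, with B3LYP-D3(BJ)/def2-SVP as the reference, PBE0-D3(BJ)/def2-TZVP//B3LYP-D3(BJ)/def2-SVP gives a barrier, counted from the separated molecules, that is 2.3 kcal/mol higher, in electronic energy in the gas phase.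

Where does the step lead? The step has a reaction energy of -9.5 kcal/mol between the minima at the two ends of the path, in electronic energy at ωB97M-V/def2-TZVP//B3LYP-D3(BJ)/def2-SVP in the gas phase. The calculation also gives a reaction energy of -8.6 kcal/mol between the minima at the two ends of the path, in electronic energy at B3LYP-D3(BJ)/def2-SVP in the gas phase.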